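Student: How far does the barrier of this step differ from one level of theory to the next?

Tutor: Start with the groups on the reacting atoms, as drawn: `CC[C:4](=[O:1])/[CH:5]=[C:8](/C)[O:2][C:9](=O)OC(C)C>>CC/[C:4]([O:1][C:9](=O)OC(C)C)=[CH:5]/[C:8](C)=[O:2]`. On the left, C4 carries an ethyl group and a double bond to O1. C8 carries a methyl group and a single bond to O2. Between them stands C5, with its one hydrogen and a double bond to C8. O2 is bonded to C9, a carbonyl carbon that also bears an isopropoxy group. On the right, C9 sits on O1, and O2 is the doubly bonded oxygen on C8. So O1-C9 forms and O2-C9 breaks. C4-C5 rises to a double bond and C8-O2 rises to a double bond, while O1-C4 and C5-C8 each drop to a single bond. As drawn, from left to right, this step is a 1,5-shift of an acyl group between the two oxygens of an enol ester of a 1,3-dicarbonyl compound.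

The saddle point and the minima on both sides were optimised at B3LYP-D3(BJ)/def2-SVP in the gas phase, and every other level here is a single point on those geometries. How high is the barrier at the geometry's own level? How far does each other level stand from it, and what is the reaction energy at each?

To begin, unless something else is named, an energy here is an electronic energy at B3LYP-D3(BJ)/def2-SVP in the gas phase, and a barrier is counted from the reactant at its lowest located minimum. The calculation arrives at an 18.0 kcal/mol barrier in electronic energy above the reactant at its lowest located minimum at B3LYP-D3(BJ)/def2-SVP in the gas phase. Beside it stands a 0.6 kcal/mol reaction energy in electronic energy between the separate, relaxed molecules of the two sides at B3LYP-D3(BJ)/def2-SVP in the gas phase.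

The first single point keeps the basis set of the geometry's own level, and it yields an 18.7 kcal/mol barrier in electronic energy above the reactant at its lowest located minimum at B3LYP/def2-SVP//B3LYP-D3(BJ)/def2-SVP in the gas phase. Its partner is a 1.0 kcal/mol reaction energy in electronic energy between the separate, relaxed molecules of the two sides at B3LYP/def2-SVP//B3LYP-D3(BJ)/def2-SVP in the gas phase. In electronic energy in the gas phase, the change from B3LYP-D3(BJ)/def2-SVP to B3LYP/def2-SVP//B3LYP-D3(BJ)/def2-SVP moves the barrier, counted from the reactant at its lowest located minimum, by 0.7 kcal/mol, which counts as about the same.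

Now take the geometry's own functional and exchange the basis set, one basis set at a time. The first exchange brings a 17.6 kcal/mol barrier in electronic energy above the reactant at its lowest located minimum at B3LYP-D3(BJ)/6-31G(d)//B3LYP-D3(BJ)/def2-SVP in the gas phase, paired with a 0.3 kcal/mol reaction energy in electronic energy between the separate, relaxed molecules of the two sides at B3LYP-D3(BJ)/6-31G(d)//B3LYP-D3(BJ)/def2-SVP in the gas phase. In electronic energy in the gas phase, the change from B3LYP-D3(BJ)/def2-SVP to B3LYP-D3(BJ)/6-31G(d)//B3LYP-D3(BJ)/def2-SVP moves the barrier, counted from the reactant at its lowest located minimum, by 0.4 kcal/mol, which counts as about the same. The second exchange brings an 18.3 kcal/mol barrier in electronic energy above the reactant at its lowest located minimum at B3LYP-D3(BJ)/def2-TZVP//B3LYP-D3(BJ)/def2-SVP in the gas phase, paired with a 0.3 kcal/mol reaction energy in electronic energy between the separate, relaxed molecules of the two sides at B3LYP-D3(BJ)/def2-TZVP//B3LYP-D3(BJ)/def2-SVP in the gas phase. In electronic energy in the gas phase, the change from B3LYP-D3(BJ)/def2-SVP to B3LYP-D3(BJ)/def2-TZVP//B3LYP-D3(BJ)/def2-SVP moves the barrier, counted from the reactant at its lowest located minimum, by 0.2 kcal/mol, which counts as about the same.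

Two other functionals remain, and both are single points on the same structures. The first of them comes out with an 18.3 kcal/mol barrier in electronic energy above the reactant at its lowest located minimum at PBE0-D3(BJ)/def2-TZVP//B3LYP-D3(BJ)/def2-SVP in the gas phase, next to a 0.5 kcal/mol reaction energy in electronic energy between the separate, relaxed molecules of the two sides at PBE0-D3(BJ)/def2-TZVP//B3LYP-D3(BJ)/def2-SVP in the gas phase. In electronic energy in the gas phase, the change from B3LYP-D3(BJ)/def2-SVP to PBE0-D3(BJ)/def2-TZVP//B3LYP-D3(BJ)/def2-SVP moves the barrier, counted from the reactant at its lowest located minimum, by 0.3 kcal/mol, which counts as about the same. The last one comes out with a 21.0 kcal/mol barrier in electronic energy above the reactant at its lowest located minimum at ωB97X-D/def2-TZVP//B3LYP-D3(BJ)/def2-SVP in the gas phase, next to a 0.3 kcal/mol reaction energy in electronic energy between the separate, relaxed molecules of the two sides at ωB97X-D/def2-TZVP//B3LYP-D3(BJ)/def2-SVP in the gas phase. In electronic energy in the gas phase, the change from B3LYP-D3(BJ)/def2-SVP to ωB97X-D/def2-TZVP//B3LYP-D3(BJ)/def2-SVP raises the barrier, counted from the reactant at its lowest located minimum, by 3.0 kcal/mol.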